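`NN[C:3](=O)[C:9](=[CH2:6])[NH2:4]`

C3-C6 has to be made and C3-C9 has to be broken in `NN[C:3](=O)[C:9](=[CH2:6])[NH2:4]>>NN[C:3](=O)[CH2:6][C-:9]=[NH2+:4]`. Its class: steps of two public data sets, computed anew, in which bonds between the same elements form, break and change their order in the same pattern.

What is the reactant? It is an open chain with no ring. C9 is an alkene carbon: it carries the amino nitrogen N4, it is doubly bonded to the methylene end C6, and it is singly bonded to C3. C3 is the carbonyl carbon of a hydrazide: it bears the carbonyl oxygen and the nitrogen of the hydrazine unit, and the second nitrogen of that unit closes the chain as a terminal amino group.

What travels in this step? C3 is bonded to C9 in the reactant and to C6 in the product. The carbonyl oxygen and the hydrazine unit stay on C3, so the whole acyl group passes from one alkene carbon to its neighbour. No hydrogen changes its atom: C6 carries two in both structures, and so does N4.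

What becomes of the other two bonds at C9? C9-C6 drops to a single bond. C9-N4 rises to a double bond. Both pairs of atoms stay joined.

What is new in the product? C6 is now a methylene group between the carbonyl carbon and C9. C9 bears two neighbours, C6 and N4, and a formal negative charge. N4 bears a formal positive charge, and the molecule as a whole stays neutral.

Which atoms make up the ring at the saddle point? C3, C6 and C9 form a ring of three atoms there, and C9-N4 lies outside it.

On geometries from B3LYP-D3(BJ)/def2-SVP throughout: electronic energies in the gas phase, with barriers from the minimum at the reactant end of the path. From M06-2X/def2-TZVP to ωB97M-V/def2-TZVP this step's barrier goes from 65.3 kcal/mol to 64.5 kcal/mol: by -0.8 kcal/mol. In its class, 116 steps computed alike, the same change comes to -0.3 kcal/mol in the median and to between -1.1 kcal/mol and +0.6 kcal/mol in eight of ten: this step lies inside that span. The class's median move, -0.3 kcal/mol, is small: what counts on a next step of this class computed alike is the allowance: the barrier at M06-2X/def2-TZVP with the median added came within 0.9 kcal/mol of the barrier at ωB97M-V/def2-TZVP in eight of ten or more of these steps. For this step too the sum came within the allowance: 65.0 kcal/mol, 0.5 kcal/mol from its barrier at ωB97M-V/def2-TZVP; taken as it is, the barrier at M06-2X/def2-TZVP misses that at ωB97M-V/def2-TZVP by 0.8 kcal/mol; this step is one of the 116 steps counted.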